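`CC(C)C[CH2:9][C:2][O:1]C`

To make H9-C2 and break H9-C9 in `CC(C)C[CH2:9][C:2][O:1]C>>CC(C)C/[CH:9]=[CH:2]\[O:1]C`, how high is the barrier?

As drawn, from left to right, this step is a 1,2-shift of hydrogen in a singlet carbene.

Let us take the two bonds from your question by following the hydrogen. H9 is drawn on C9 in the reactant and on C2 in the product, so H9-C9 breaks and H9-C2 forms. That is one bond formed and one broken, and H9 is the atom they share. C9 and C2 are directly bonded in the reactant, so H9 has a neighbouring carbon as its destination.

Now look at what surrounds those two carbons. The reactant is a neutral, branched molecule with seven carbons and one oxygen, and no ring is drawn in it. C2 is the carbene carbon. It is drawn with two bonds, one to O1 and one to C9, and it carries no hydrogen. O1 bears a methyl group, which makes the substituent on C2 a methoxy group. C9 is a methylene carbon with four bonds: to C2, to H9, to a second hydrogen, and to the isobutyl group. That group is a further methylene unit attached to a carbon bearing two methyl groups.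

C9-C2 rises to a double bond. This double bond is what is new in the product, where C2 now bears the former H9 and the methoxy group, and C9 bears its second hydrogen and the isobutyl group. As drawn, the methoxy and isobutyl groups stand cis across the double bond. The product is an isomer of the reactant, also neutral, and also drawn without a ring.

Counted from the reactant at its lowest located minimum; in this class one molecule passes through the saddle point; all at B3LYP-D3(BJ)/def2-SVP, geometries and harmonic frequencies too, as an ideal gas at 298.15 K and 1 atm. Added here are the changes in zero-point energy and thermal enthalpy and the entropy term, which is minus the temperature times the change in entropy. In electronic energy 19.7 kcal/mol, in free energy 17.2 kcal/mol: this reaction's correction comes to -2.5 kcal/mol. By itself the entropy term is -0.1 kcal/mol: on one molecule's way to the saddle point, translation and nearly all rotation stay as they were. 117 reactions counted for the class: a median correction of -1.6 kcal/mol, four in five between -2.6 kcal/mol and -0.8 kcal/mol; here it lies inside that range. Taking 1.6 kcal/mol off the electronic barrier of each of these reactions gave the one in free energy to within 1.0 kcal/mol in at least four cases in five: the margin to keep. 19.7 kcal/mol less 1.6 kcal/mol leaves 18.1 kcal/mol; computed: 17.2 kcal/mol; the gap, 0.9 kcal/mol, lies inside the margin.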